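Where must a halogen stand on the phenyl ring for the climb to the saddle point to change, and which other quantity changes with it?

Let us put the reaction on the board, taking the 4-fluorophenyl member as our model: `CC[C:9]#[N+:6][CH2-:3].C[C:5]#[C:2]c1ccc(F)cc1>>CC[C:9]1=[N:6][CH2:3][C:5](C)=[C:2]1c1ccc(F)cc1`. We read the left side atom by atom. In `[CH2-:3][N+:6]#[C:9]CC` the methylene end C3 is bonded to N6, and N6 is triply bonded to C9, which bears an ethyl group. In the alkyne `C[C:5]#[C:2]c1ccc(F)cc1`, C5 bears a methyl group and C2 bears the phenyl ring with its halogen. Two bonds form, C9-C2 and C3-C5, and each joins an end of one molecule to an end of the other. C2-C5 and N6-C9, triple bonds on the left, are drawn as double bonds on the right. The product `CCC1=NCC(C)=C1c1ccc(F)cc1` holds a five-membered ring with one nitrogen in it. All four members share this much.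

What differs is the group on C2, and we can read that off the alkynes. In `C[C:5]#[C:2]c1ccccc1F`, the 2-fluorophenyl member, the fluorine stands on the ring carbon next to the one bonded to C2. In `C[C:5]#[C:2]c1cccc(F)c1`, the 3-fluorophenyl member, it has moved one ring carbon round. In the 4-fluorophenyl member it stands opposite the ring carbon bonded to C2, and `CC#Cc1ccc(Cl)cc1`, the 4-chlorophenyl member, has chlorine at that very place. We can group these in two ways on the board: three members with fluorine, differing in its place, and two members with a halogen on the opposite carbon, differing in the element. The 4-fluorophenyl member belongs to both groups.

How high is the climb in each? We fix the convention: barriers are counted from the separated molecules; unless something else is named they are given in electronic energy, in the gas phase, at ωB97M-V/def2-TZVP//B3LYP-D3(BJ)/def2-SVP. We begin by setting two fluorine members side by side, with the halogen moved across the ring: the barrier in electronic energy above the separated molecules at ωB97M-V/def2-TZVP//B3LYP-D3(BJ)/def2-SVP in the gas phase for the 2-fluorophenyl member, 8.2 kcal/mol, is lower than that for the 4-fluorophenyl member, 9.5 kcal/mol. Now the remaining pair: the barrier in electronic energy above the separated molecules at ωB97M-V/def2-TZVP//B3LYP-D3(BJ)/def2-SVP in the gas phase for the 3-fluorophenyl member, 8.6 kcal/mol, and that for the 4-chlorophenyl member, 9.0 kcal/mol, are about the same. Over all four members the calculation spans a range of 1.3 kcal/mol between the lowest and the highest value of the barrier in electronic energy above the separated molecules at ωB97M-V/def2-TZVP//B3LYP-D3(BJ)/def2-SVP in the gas phase in the series.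

Which other quantity changes from member to member along with the barrier? We take one at a time, and the reaction energy comes up on the board straight away. For the 4-fluorophenyl closure of the ring we write down a reaction energy for the 4-fluorophenyl member of -94.6 kcal/mol in electronic energy between the separate, relaxed molecules of the two sides at ωB97M-V/def2-TZVP//B3LYP-D3(BJ)/def2-SVP in the gas phase. Beside it goes a reaction energy for the 2-fluorophenyl member of -95.8 kcal/mol in electronic energy between the separate, relaxed molecules of the two sides at ωB97M-V/def2-TZVP//B3LYP-D3(BJ)/def2-SVP in the gas phase. The third entry is a reaction energy for the 3-fluorophenyl member of -94.9 kcal/mol in electronic energy between the separate, relaxed molecules of the two sides at ωB97M-V/def2-TZVP//B3LYP-D3(BJ)/def2-SVP in the gas phase. The column closes with a reaction energy for the 4-chlorophenyl member of -94.7 kcal/mol in electronic energy between the separate, relaxed molecules of the two sides at ωB97M-V/def2-TZVP//B3LYP-D3(BJ)/def2-SVP in the gas phase.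

Now we turn from the two ends of the reaction to the saddle point itself. We need our terms for that: by bond order is meant the Wiberg bond order in the IAO basis, by charge the IAO charge, at B3LYP-D3(BJ)/def2-SVP. Where on the path does the saddle point lie? In the calculation, the transition state is early in all four members. And how far have the new bonds come in each member? Here the two forming bonds have made 19% of their change in bond order on average at the transition state of the 4-fluorophenyl member, and the two forming bonds have made 18% of their change in bond order on average at the transition state of the 2-fluorophenyl member. Likewise, the two forming bonds have made 18% of their change in bond order on average at the transition state of the 3-fluorophenyl member, and the two forming bonds have made 18% of their change in bond order on average at the transition state of the 4-chlorophenyl member.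

How evenly do C9-C2 and C3-C5 change on the way up? The optimised structures carry a synchronicity of 0.86 at the transition state of the 4-fluorophenyl member and a synchronicity of 0.86 at the transition state of the 2-fluorophenyl member. Beside them we note a synchronicity of 0.84 at the transition state of the 3-fluorophenyl member and a synchronicity of 0.84 at the transition state of the 4-chlorophenyl member.

Now a single distance, the one between the methylene end and the alkyne carbon that bears the methyl group. How long is it in each member? The geometries have C3-C5 at 2.48 Å at the transition state of the 4-fluorophenyl member and C3-C5 at 2.48 Å at the transition state of the 2-fluorophenyl member. The other two members have C3-C5 at 2.47 Å at the transition state of the 3-fluorophenyl member and C3-C5 at 2.47 Å at the transition state of the 4-chlorophenyl member.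

Then one atom, C3, the methylene end itself. What does it carry at the saddle point as the halogen changes place or element? We read off a charge of -0.28 e on C3 at the transition state of the 4-fluorophenyl member and a charge of -0.27 e on C3 at the transition state of the 2-fluorophenyl member. The last entries on the board are a charge of -0.28 e on C3 at the transition state of the 3-fluorophenyl member and a charge of -0.28 e on C3 at the transition state of the 4-chlorophenyl member.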